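Bonds to make and break in `C[c:5]1[n:6][n:4][cH:2][n:7][n:1]1.CNC(=O)[CH:9]=[CH2:10]>>CNC(=O)[C@@H:9]1[C@@:5]2(C)[N:6]=[N:4][C@H:2]([N:7]=[N:1]2)[CH2:10]1`: C5-C9 and C2-C10 form, and no bond goes outright. As drawn, from left to right, this step is a Diels-Alder reaction of an azine with an alkene.

The azine is a methyltetrazine, a six-membered ring of four nitrogens and two carbons, with the nitrogens in two adjacent pairs. C5 carries the methyl group and C2 a hydrogen. These two carbons stand opposite each other, with N6 and N4 between them on one side and N1 and N7 on the other. The alkene is an acrylamide. C9 carries a hydrogen and the amide carbonyl carbon, and the amide nitrogen bears a methyl group and a hydrogen. C10 is a methylene end.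

The product is a bicyclic adduct with C5 and C2 as bridgeheads, joined through N6 and N4, through N1 and N7, and through C9 and C10. The methyl group stays on bridgehead C5, next to the amide-bearing C9, and the hydrogen stays on bridgehead C2, next to the methylene C10. The product is drawn with defined configurations at C9, C5 and C2.

C9-C10 drops to a single bond. C5-N1, C5-N6, N7-C2 and N4-C2 each drop to a single bond. N1-N7 and N6-N4 each rise to a double bond.

The comparison is of electronic energies in the gas phase; the two levels differ in how the energy is computed, not in the structures: the geometries are those of B3LYP-D3(BJ)/def2-SVP; by reaction energy is meant the difference between the separate, relaxed molecules of the two sides. From B3LYP-D3(BJ)/def2-SVP to ωB97M-V/def2-TZVP this step's reaction energy goes from -22.9 kcal/mol to -25.3 kcal/mol, a shift of -2.4 kcal/mol. Over 586 counted steps of this class, the shift has its median at -3.8 kcal/mol; -5.1 kcal/mol to -2.7 kcal/mol holds eight of ten; among those counted, this step lies over that span. For a further step of this class, take 3.8 kcal/mol off its reaction energy at B3LYP-D3(BJ)/def2-SVP to estimate the one at ωB97M-V/def2-TZVP, usually to within 1.3 kcal/mol, that span's farthest reach from its median; what the margin covers is the shift's spread among the counted steps, not the error of either level. For this step the rule yields -22.9 kcal/mol less 3.8 kcal/mol, that is -26.7 kcal/mol; at ωB97M-V/def2-TZVP the calculation gives -25.3 kcal/mol, 1.4 kcal/mol away, outside the margin.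

How often such an estimate holds was counted on some computed cases of the class; for further cases it may hold less often.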